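How high is the barrier when you turn one aromatic ring of this molecule against the other? Take the drawing first: `C1CCCCN1CCn1c2nc[n:6][c:1](-[c:4]3[cH:5]ccn[c:8]3[CH3:2])[c:7]2[cH:9]n1`. OrbMol v2 (a neural network potential) provided both geometries and energies. You are looking at a pyridine ring joined through C4-C1 to a pyrimidine ring, and that pyrimidine ring shares an edge with a pyrazole ring. From a nitrogen of the pyrazole ring, a chain of two carbons runs out to the nitrogen of a piperidine ring. Leave that tail aside for now, for none of its atoms carries a label. Nothing forms or breaks here, and the two ends of the motion carry the same drawing. What happens here is the passage of two linked aromatic rings through one plane.

Which atoms should you watch? Of the four atoms beside the axis, C7 belongs to a fused ring, N6 is bare, C8 bears a methyl group and C5 bears a hydrogen. The ring nitrogen of the pyridine is bonded to C8, and C7 is the atom shared by the pyrimidine and pyrazole rings. Now read the hydrogen labels: H2 is one of the methyl hydrogens, and H9 sits on the pyrazole carbon bonded to C7.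

The drawing gives you connections, and it leaves the shape and the energies open. Which neighbours meet on the way round? Going through the plane brings C8 past N6 and C5 past C7. The passage with C8 facing C7 was not computed.

How do the rings lie at the three points? The angle between the two ring planes reads 0° at the saddle, against about 45° at the start and about 45° at the end. The torsion C8-C4-C1-C7 is 180° at the saddle. What happens at the two meeting places? Where C8 passes N6, the nearest approach is H2···N6 at 2.52 Å, and where C5 passes C7, H5···H9 closes to 1.87 Å at the saddle point.

Does the bond you are turning about respond? C4-C1 is 1.49 Å at the saddle, against 1.48 Å at the start and 1.48 Å at the end. And the angle on the methyl side of the axis? The angle C8-C4-C1 moves from 123° at the start to 124° at the transition state and to 123° at the end.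

One word now on the level of the numbers you are about to read. The potential imitates ωB97M-V in def2-TZVPD. Take the energies in their order along the path. Values are gas-phase electronic energy, counted from the starting form. Your answer to the opening question is that the molecule makes a climb of 4.3 kcal/mol to the saddle point. The path began from a single initial conformer.

Finally, how do the two ends of the path compare? The end minus the start is 0.1 kcal/mol, too little to call one the lower.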